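Let us put the step on the board: `COc1cccc(-c2cc[n:1][c:7]([N:8]=[N+:6]=[N-:9])c2)c1>>COc1cccc(-c2cc[n:1]3[c:7](c2)[n:8][n:6][n:9]3)c1`. One bond has to be made, N1-N9, from the ring nitrogen N1 to the terminal azide nitrogen N9. As drawn, no bond has to be broken outright. Bonds already in place change their order: in the product's Kekulé form C7-N8 rises to a double bond and N6-N8 drops to a single bond, while N6-N9, though still double in that form, gives up some computed bond order. The product carries a new five-membered ring with four nitrogens and one carbon, fused to the six-membered ring that bears the methoxyphenyl group.

As drawn, from left to right, this step is an azide-tetrazole ring closure.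

So what do we want to know? How high is the saddle point between these two structures? When somebody quotes "the barrier", which number do they mean, given that one saddle point can be described in several kinds of energy, at several levels, in several media? And where does the step end, measured from its start?

We need a convention before we write any number down. Here is ours: energies are given in electronic energy at ωB97M-V/def2-TZVP//B3LYP-D3(BJ)/def2-SVP in the gas phase, unless something else is named, and a barrier is counted from the reactant at its lowest located minimum. On that footing the step has a 20.2 kcal/mol barrier in electronic energy above the reactant at its lowest located minimum at ωB97M-V/def2-TZVP//B3LYP-D3(BJ)/def2-SVP in the gas phase.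

Now we keep the same saddle point and change the kind of energy, one term at a time. With zero-point energy included, we arrive at a 19.6 kcal/mol barrier in electronic energy with zero-point energy above the reactant at its lowest located minimum at ωB97M-V/def2-TZVP//B3LYP-D3(BJ)/def2-SVP in the gas phase. At the geometry's own level, going from electronic energy to electronic energy with zero-point energy at B3LYP-D3(BJ)/def2-SVP in the gas phase moves the barrier, counted from the reactant at its lowest located minimum, by 0.6 kcal/mol, which counts as about the same.

The enthalpy of activation is the difference in enthalpy between the saddle point and the reactant, which means the electronic energy difference corrected for vibrational energy, thermal energy and the pressure-volume term. For our step the calculation places a 19.0 kcal/mol barrier in enthalpy above the reactant at its lowest located minimum at ωB97M-V/def2-TZVP//B3LYP-D3(BJ)/def2-SVP in the gas phase. At the geometry's own level, going from electronic energy to enthalpy at B3LYP-D3(BJ)/def2-SVP in the gas phase lowers the barrier, counted from the reactant at its lowest located minimum, by 1.2 kcal/mol.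

Next on the board comes the free energy, with a 20.5 kcal/mol barrier in free energy (harmonic, 1 atm) above the reactant at its lowest located minimum at ωB97M-V/def2-TZVP//B3LYP-D3(BJ)/def2-SVP in the gas phase. Treating the low modes differently, we write a 20.3 kcal/mol barrier in free energy (low modes after Grimme, 1 atm) above the reactant at its lowest located minimum at ωB97M-V/def2-TZVP//B3LYP-D3(BJ)/def2-SVP in the gas phase. Then we change the standard state and return to the harmonic treatment, which brings us to a 20.5 kcal/mol barrier in free energy (harmonic, 1 M) above the reactant at its lowest located minimum at ωB97M-V/def2-TZVP//B3LYP-D3(BJ)/def2-SVP in the gas phase. The remaining entry on this line is a 20.3 kcal/mol barrier in free energy (low modes after Grimme, 1 M) above the reactant at its lowest located minimum at ωB97M-V/def2-TZVP//B3LYP-D3(BJ)/def2-SVP in the gas phase.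

Let us go back to the bare electronic energy, hold the geometries fixed and change the method. Keeping the structures of the saddle point and of the minima on both sides as B3LYP-D3(BJ)/def2-SVP gave them, the barrier in electronic energy above the reactant at its lowest located minimum in the gas phase is 20.6 kcal/mol at B3LYP-D3(BJ)/def2-SVP, 18.4 kcal/mol at B3LYP/6-31G(d), 20.5 kcal/mol at B3LYP-D3(BJ)/def2-TZVP, 21.9 kcal/mol at ωB97X-D/def2-SVP and 20.2 kcal/mol at ωB97M-V/def2-TZVP.

We can take these one at a time against the level that made the geometry. To begin, in electronic energy in the gas phase, the change from B3LYP-D3(BJ)/def2-SVP to B3LYP/6-31G(d)//B3LYP-D3(BJ)/def2-SVP lowers the barrier, counted from the reactant at its lowest located minimum, by 2.2 kcal/mol. Staying with the same functional, in electronic energy in the gas phase, the change from B3LYP-D3(BJ)/def2-SVP to B3LYP-D3(BJ)/def2-TZVP//B3LYP-D3(BJ)/def2-SVP moves the barrier, counted from the reactant at its lowest located minimum, by 0.1 kcal/mol, which counts as about the same. Changing the functional, in electronic energy in the gas phase, the change from B3LYP-D3(BJ)/def2-SVP to ωB97X-D/def2-SVP//B3LYP-D3(BJ)/def2-SVP raises the barrier, counted from the reactant at its lowest located minimum, by 1.3 kcal/mol.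

The continuum solvents go on the board last, two models for each of two solvents. For the polar entry, going from the gas phase to a conductor-like polarizable continuum model of acetonitrile at B3LYP-D3(BJ)/def2-SVP, in electronic energy, lowers the barrier, counted from the reactant at its lowest located minimum, by 1.4 kcal/mol. With the second model for that solvent, going from the gas phase to the SMD (solvation model based on density) continuum model of acetonitrile at B3LYP-D3(BJ)/def2-SVP, in electronic energy, lowers the barrier, counted from the reactant at its lowest located minimum, by 2.1 kcal/mol. For the other solvent, going from the gas phase to a conductor-like polarizable continuum model of toluene at B3LYP-D3(BJ)/def2-SVP, in electronic energy, moves the barrier, counted from the reactant at its lowest located minimum, by 0.7 kcal/mol, which counts as about the same. With its second model, going from the gas phase to the SMD (solvation model based on density) continuum model of toluene at B3LYP-D3(BJ)/def2-SVP, in electronic energy, lowers the barrier, counted from the reactant at its lowest located minimum, by 1.4 kcal/mol.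

That leaves the far end of the path. The step has a 1.1 kcal/mol reaction energy in electronic energy between the minima at the two ends of the path at B3LYP-D3(BJ)/def2-SVP in the gas phase. The step also has a -4.5 kcal/mol reaction energy in electronic energy between the minima at the two ends of the path at ωB97M-V/def2-TZVP//B3LYP-D3(BJ)/def2-SVP in the gas phase.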